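`C[C:3]1=[C:2](c2ccc(Br)cc2)[O:7][C:5](=[O:6])[C:10]1=[O:4]`

Two bonds have to be broken, O7-C5 and C5-C10, and the labelled reaction shows both: `C[C:3]1=[C:2](c2ccc(Br)cc2)[O:7][C:5](=[O:6])[C:10]1=[O:4]>>C[C:3]([C:2](c1ccc(Br)cc1)=[O:7])=[C:10]=[O:4].[C-:5]#[O+:6]`. As drawn, from left to right, this step is a loss of carbon monoxide from a furan-2,3-dione to an alpha-oxoketene. The reactant, `C[C:3]1=[C:2](c2ccc(Br)cc2)[O:7][C:5](=[O:6])[C:10]1=[O:4]`, is a five-membered ring of four carbon atoms and one oxygen atom. Going round from the ring oxygen O7, the next atom is C5, a carbonyl carbon bearing O6. C5 is bonded to C10, another carbonyl carbon, which bears O4. C10 is bonded to C3, which carries a methyl group and has a double bond to C2. C2 carries a para-bromophenyl group and is bonded to O7, which completes the ring. The product side holds two separate molecules. One is carbon monoxide, `[C-:5]#[O+:6]`, built from C5 and O6 alone, with a formal negative charge on C5 and a formal positive charge on O6. C5-O6, a double bond in the reactant, is drawn as a triple bond here. The other molecule is the open chain `C[C:3]([C:2](c1ccc(Br)cc1)=[O:7])=[C:10]=[O:4]`. In it, O7-C2 rises to a double bond, making C2 a carbonyl carbon that bears the para-bromophenyl group and C3. C3-C2 drops to a single bond. C10-C3 rises to a double bond, and C10 stands between C3 and O4 with a double bond to each. C3 is the carbon that bears the methyl group in this chain. No new bond joins two atoms that are unbonded in the reactant. By reaction energy is meant the difference between the separate, relaxed molecules of the two sides; the comparison is of electronic energies in the gas phase; only the level of the energy changes: the geometries are those of B3LYP-D3(BJ)/def2-SVP. For this step the calculation gives a reaction energy of 25.0 kcal/mol at B3LYP-D3(BJ)/def2-SVP and of 16.4 kcal/mol at ωB97M-V/def2-TZVP; that is a shift of -8.6 kcal/mol. Over 350 counted steps of this class, the median shift is -8.0 kcal/mol, with eight of ten between -8.7 kcal/mol and -6.3 kcal/mol; this step, one of those counted, lies inside that span. For a further step of this class, the estimate of the reaction energy at ωB97M-V/def2-TZVP is the value at B3LYP-D3(BJ)/def2-SVP less 8.0 kcal/mol, usually to within 1.7 kcal/mol, that span's farthest reach from its median; the margin tells how well the one level can stand in for the other in this class, not how accurate either is. This step by the rule: 25.0 kcal/mol less 8.0 kcal/mol comes to 17.0 kcal/mol; at ωB97M-V/def2-TZVP the calculation gives 16.4 kcal/mol, 0.6 kcal/mol away, inside the margin.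

How often such an estimate holds was counted on some computed cases of the class; for further cases it may hold less often.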